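Let us begin with what the forecaster could see. It had the two structures, the list of bonds that change, the level and the medium. It had no number from the calculation, neither an energy nor a length. We start where it started, at the drawing. On the board the step reads `COC(=O)[C:7](S(C)(=O)=O)=[N+:1]=[N-:8].CC(=O)[C:2]#[CH:4]>>COC(=O)[C@:7]1(S(C)(=O)=O)[N:1]=[N:8][C:2](C(C)=O)=[CH:4]1`. The step drawn here, read from left to right, is a 1,3-dipolar cycloaddition of a diazo compound to an alkyne. Partner A is `COC(=O)[C:7](=[N+:1]=[N-:8])S(C)(=O)=O`, which bears N1, C7 and N8, and partner B is `[CH:4]#[C:2]C(C)=O`, which bears C2 and C4.

Take partner A. C7 carries the ester group and the methylsulfonyl group, and it is bonded to N1, which is bonded to the terminal N8. Partner B is small: the acetyl group sits on C2, and C2 is triply bonded to the terminal carbon C4, which carries a hydrogen. Two bonds form, C7-C4 and N8-C2. The ring of the product counts five atoms: C7, N1, N8, C2 and C4. In that ring C7-N1 drops to a single bond and C4-C2 drops to a double bond. C7 ends up with four single bonds, to the ester carbon, to sulfur, to N1 and to C4.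

What might somebody with only this drawing say about the height of the climb? The forecaster reasoned that the ester and sulfonyl groups would draw charge away from C7 and make partner A a weak nucleophile. It reasoned that the acetyl group would make the alkyne electron-poor as well. The forecaster concluded that donation from partner A into the alkyne should be weakened. The barrier should then stand above that of a simple diazoalkane with an activated alkyne. Counting from a complex of the two partners would add to that figure.

And the geometry? The forecaster reasoned that the empty orbital of partner B would have its largest coefficient on C4. It expected C7-C4 to be considerably more advanced than N8-C2 at the transition state. The terminal nitrogen was thought to be the less nucleophilic end. The forecaster pictured both distances still well above their final values and the alkyne only partly bent. The transition state should then lie between early and late, a central one.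

Now we leave the drawing and turn to the calculation, beginning with the climb. Barriers are counted from the complex of the two partners; unless something else is named they are given in electronic energy, in the gas phase, at B3LYP-D3(BJ)/def2-TZVP//B3LYP-D3(BJ)/def2-SVP. We write down a barrier of 10.3 kcal/mol in electronic energy above the separated molecules at B3LYP-D3(BJ)/def2-SVP in the gas phase. Beneath it goes a barrier of 18.7 kcal/mol in electronic energy above the complex of the two partners at B3LYP-D3(BJ)/def2-TZVP//B3LYP-D3(BJ)/def2-SVP in the gas phase. The blind forecast of 21.0 kcal/mol for the barrier in electronic energy above the complex of the two partners at B3LYP-D3(BJ)/def2-TZVP//B3LYP-D3(BJ)/def2-SVP in the gas phase was 2.3 kcal/mol too high.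

Next we ask what the climb is spent on. The electronic distortion energy of partner A at B3LYP-D3(BJ)/def2-SVP in the gas phase, 24.6 kcal/mol, is larger than that of partner B, 8.0 kcal/mol. Against this cost stands an electronic interaction energy of -22.4 kcal/mol between the two distorted partners at the transition state at B3LYP-D3(BJ)/def2-SVP in the gas phase. On the far side of the saddle lies a -37.2 kcal/mol reaction energy in electronic energy between the minima at the two ends of the path at B3LYP-D3(BJ)/def2-TZVP//B3LYP-D3(BJ)/def2-SVP in the gas phase.

Let us put the frontier orbitals on the board as well. Partner A has the HOMO of partner A at -7.3 eV at B3LYP-D3(BJ)/def2-SVP and the LUMO of partner A at -2.9 eV at B3LYP-D3(BJ)/def2-SVP. Partner B has the HOMO of partner B at -7.4 eV at B3LYP-D3(BJ)/def2-SVP and the LUMO of partner B at -1.8 eV at B3LYP-D3(BJ)/def2-SVP. The gap from the HOMO of partner A to the LUMO of partner B at B3LYP-D3(BJ)/def2-SVP, 5.5 eV, is larger than the gap from the HOMO of partner B to the LUMO of partner A at B3LYP-D3(BJ)/def2-SVP, 4.5 eV.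

Now the two new bonds, one at a time. The optimised structure has C7-C4 at 2.07 Å at the transition state. The forecast of 2.25 Å for C7-C4 was 0.18 Å too long. For the nitrogen-carbon contact the same structure has N8-C2 at 2.44 Å. The forecast of 2.55 Å for N8-C2 was 0.11 Å too long, which counts as a hit. Beside these we write C7-C4 at 1.48 Å at the product end of the path and N8-C2 at 1.43 Å.

Lengths are one ruler, and we want a second. By bond order is meant the Wiberg bond order in the IAO basis, by charge the IAO charge, at B3LYP-D3(BJ)/def2-SVP. The two new bonds carry a C7-C4 bond order of 0.39 at the transition state and an N8-C2 bond order of 0.21. The other bonds of the ring stand at a C7-N1 bond order of 1.23, a C4-C2 bond order of 2.45 and an N1-N8 bond order of 2.33. Charge has moved as well: partner A has given up 0.13 e of charge at the transition state, and partner B has taken up 0.13 e of charge at the transition state. Along the path the bonds change in one stage. Then we compare the two new bonds directly: at the transition state, C7-C4 is further along than N8-C2. C7-C4 has covered 37% of the way to its product bond order at the transition state, and N8-C2 has covered 19% of the way to its product bond order. On average the two forming bonds stand at 28% of their change in bond order. The blind forecast that the transition state would be central does not hold: this is an early transition state. With the geometries unchanged, a better level, ωB97M-V/def2-TZVP, gives this step a barrier of 20.4 kcal/mol above the complex of the two partners and a reaction energy of -45.0 kcal/mol.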